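What happens, bond by bond, in the reaction `FC(F)(F)C(F)(F)[CH:6]=[CH2:5].Clc1ccc([C:2](=[O:1])[O:4][OH:3])cc1>>FC(F)(F)C(F)(F)[C@H:6]1[CH2:5][O:3]1.Clc1ccc([C:2]([OH:1])=[O:4])cc1`, and how high is its barrier?

In `[CH2:5]=[CH:6]C(F)(F)C(F)(F)F` the double bond joins C5, a methylene end, to C6, which bears a perfluoroethyl group through its difluorinated carbon. In `[O:1]=[C:2]([O:4][OH:3])c1ccc(Cl)cc1` the carbonyl carbon C2 carries O1 as its double-bonded oxygen, the para-chlorophenyl ring and O4, and O4 is joined to O3, which bears H3. In `FC(F)(F)C(F)(F)[C@H:6]1[CH2:5][O:3]1` O3 is bonded to both C5 and C6, and in `[O:4]=[C:2]([OH:1])c1ccc(Cl)cc1` the former H3 sits on O1. As drawn, three bonds form, C5-O3, C6-O3 and H3-O1, and two break, O3-H3 and O3-O4.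

As drawn, from left to right, this step is an epoxidation of an alkene by a peracid (the Prilezhaev reaction).

The forecaster pictured O3 reaching C5 and C6 at once. It reasoned that the whole change would pass through one transition state in a single stage. The forecaster argued that the fluorinated group would draw density from the double bond, and that the barrier should therefore stand above that of a simple alkene. It argued that the para-chloro group would help only a little. The forecaster reasoned that O3-O4 would be the weak link and would change first, while the shift of H3 to O1 would come afterwards. The transition state was expected to be central, since the forming bonds should still be long and O3-O4 should be only partly broken.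

Unless the sentence names something else, read every energy as electronic energy at B3LYP-D3(BJ)/def2-SVP in the gas phase and every barrier as measured from the complex of the two partners. The bond orders are of Wiberg's kind, in the IAO basis.

O3 is the atom to watch, with its contacts to C5, C6, H3 and O4. At 2% of the stretch of the path in which the bonds change, the electronic energy at B3LYP-D3(BJ)/def2-SVP in the gas phase is 9.9 kcal/mol above the complex of the two partners, with C5-O3 at 2.46 Å (bond order 0.05), C6-O3 at 2.45 Å (0.04), H3-O1 at 1.69 Å (0.11), O3-H3 at 0.99 Å (0.74), O3-O4 at 1.44 Å (0.94).

Where does the transition state lie? The transition state is reached at 50% of the stretch of the path in which the bonds change. The blind forecast that the transition state would be central does not hold: early or late is judged here by the bond orders: on average the several forming and breaking bonds have come 33% of their way at the transition state (early under 40%, late over 60%), which makes it early; the place on the way, in per cent of the stretch, is a second measure.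

How high is the barrier? The calculation gives a barrier that comes to 32.0 kcal/mol above the complex of the two partners, in electronic energy at ωB97M-V/def2-TZVP//B3LYP-D3(BJ)/def2-SVP in the gas phase. The path itself has a barrier that comes to 23.5 kcal/mol above the complex of the two partners, in electronic energy at B3LYP-D3(BJ)/def2-SVP in the gas phase. The blind forecast of 22.0 kcal/mol for the barrier in electronic energy above the complex of the two partners at B3LYP-D3(BJ)/def2-SVP in the gas phase turned out 1.5 kcal/mol too low, which counts as a hit.

Do the bonds change together or one after the other? The blind forecast that O3-O4 would change before O3-H3 along the path holds: along the path O3-H3 lags behind O3-O4. O3-O4 has made half of its change by 52% of the stretch of the path in which the bonds change, and O3-H3 has made half of its change by 76% of that stretch. Along the path C5-O3 and C6-O3 change together, and along the path H3-O1 and O3-H3 change together. As for the profile, the blind forecast that the path would run in one stage holds: the path runs in one stage.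

Next come H3 and its two neighbours, O3 and O1. At 78% of the stretch of the path in which the bonds change, the electronic energy at B3LYP-D3(BJ)/def2-SVP in the gas phase is 11.0 kcal/mol above the complex of the two partners, with C5-O3 at 1.76 Å (bond order 0.69), C6-O3 at 1.78 Å (0.68), H3-O1 at 1.26 Å (0.45), O3-H3 at 1.24 Å (0.41), O3-O4 at 2.08 Å (0.17).

At 78% of that stretch the path is not yet at its end: the energy there lies 66.6 kcal/mol above the minimum at the product end of the path. The whole step has a reaction energy that comes to -55.6 kcal/mol between the minima at the two ends of the path, in electronic energy at B3LYP-D3(BJ)/def2-SVP in the gas phase.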